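I start with what is drawn. The reactant is `C=NNCC(=C)C`, with labels `C[C:7](CN[N:4]=[CH2:3])=[CH2:1]`. C3 is a methylene carbon, double-bonded to N4, and H3 is one of its two hydrogens. N4 is tied to a second nitrogen that carries a hydrogen. That nitrogen is joined through a methylene group to C7. C7 bears a methyl group and is double-bonded to the terminal methylene C1.

Now the product, `[H]/[C-:3]=[N+:4]1\NC[C:7]1(C)[CH3:1]`. Here C7-N4 forms. That closes a ring of four atoms. The ring nitrogen N4 is drawn with a positive charge and keeps its double bond to C3. The bond C3-H3 breaks, and C3 is drawn with a negative charge and one hydrogen. The bond C1-H3 forms, which makes C1 a methyl group. C7-C1 drops to a single bond. I commit to that list and move on.

What would one expect from the structures alone? The forecaster reasoned that a small ring and separated charges should put the product high above the reactant. It reasoned that the transition state should therefore look like the product, so it expected a late one. The forecaster pictured the lone pair on N4 attacking C7 as the opening move. It thought that H3 would turn acidic once N4 became iminium-like, and that a carbanion-like C1 would then pull H3 off C3. So the forecaster expected C7-N4 to change before C1-H3, and it expected one transition state with two recognisable stages. The forecaster argued that the ring, the charges, the poor overlap for the hydrogen shift and the absence of any softening group should make the barrier very high.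

Now I walk the path. Two conventions come before any figure. For energies, unless something else is named, an energy here is an electronic energy at B3LYP-D3(BJ)/def2-SVP in the gas phase, and a barrier is counted from the minimum at the reactant end of the path. For the bonds and atoms, the bond orders are of Wiberg's kind, in the IAO basis and the charges are IAO charges.

I stop at a point near the start of the stretch and look at three things: the gap from N4 to C7, the place of H3, and the energy. In the calculation, at 26% of the stretch of the path in which the bonds change the electronic energy at B3LYP-D3(BJ)/def2-SVP in the gas phase is 60.5 kcal/mol above the minimum at the reactant end of the path, with C1-H3 at 2.45 Å (bond order 0.04), C7-N4 at 1.98 Å (0.20), C3-H3 at 1.12 Å (0.89).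

Next I want the top. Where does it lie? The computed path has it that the transition state comes at 64% of the stretch of the path in which the bonds change. On its character, the blind forecast that the transition state would be late does not hold: judged by how far the bond changes have come, the transition state is central. How high is it? The climb comes out as a barrier in electronic energy above the minimum at the reactant end of the path at B3LYP-D3(BJ)/def2-SVP in the gas phase that comes to 79.7 kcal/mol. A single point on the same geometry gives a barrier in electronic energy above the minimum at the reactant end of the path at ωB97M-V/def2-TZVP//B3LYP-D3(BJ)/def2-SVP in the gas phase that comes to 79.3 kcal/mol. Against that height, the blind forecast of 57.0 kcal/mol for the barrier in electronic energy above the minimum at the reactant end of the path at B3LYP-D3(BJ)/def2-SVP in the gas phase lies 22.7 kcal/mol under the calculated value.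

Beyond the top I look at H3 again, between its two carbons, and at the ring bond. There, at 76% of the stretch of the path in which the bonds change the electronic energy at B3LYP-D3(BJ)/def2-SVP in the gas phase is 68.6 kcal/mol above the minimum at the reactant end of the path, with C1-H3 at 1.27 Å (bond order 0.71), C7-N4 at 1.71 Å (0.68), C3-H3 at 1.67 Å (0.22).

What of the hydrogen's two bonds, the one it leaves and the one it makes? The calculation finds that along the path C3-H3 and C1-H3 change together. Then the ring bond against the new bond to hydrogen. The blind forecast that C7-N4 would change before C1-H3 along the path has the numbers leaning its way: the bond orders put C7-N4 ahead at the earlier point, though the two are about level at the later one, and the lead is not wide enough on every measure for a firm call. One question is left, the shape of the whole course, and here the forecast that the path would run in two stages does not hold: along the path the bonds change in one stage.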